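`[CH:1]#[N+:2][O-:5].O=C(Oc1ccccc1)[CH:7]=[CH2:4]`

Student: When somebody quotes the barrier of this cycloaddition, which number do they mean?

Tutor: Let us start with the ring of five atoms in which the bonds change: C1, N2, O5, C4 and C7. Three of them come from `[CH:1]#[N+:2][O-:5]`, where C1 is joined to N2 by a triple bond and N2 carries the formal positive charge next to the negative O5. The other two are the alkene carbons of `O=C(Oc1ccccc1)[CH:7]=[CH2:4]`; C7 bears the phenyl ester group and C4 is the methylene end. In the product `O=C(Oc1ccccc1)[C@@H:7]1[CH:1]=[N:2][O:5][CH2:4]1` two new bonds are drawn. C1-C7 forms, and O5-C4 forms. Within the same step C1-N2 drops to a double bond and C7-C4 drops to a single bond. So the carbon end of the three-atom partner meets the substituted alkene carbon, and the oxygen end meets the methylene carbon. The saddle point located for this step has the acrylate in its s-trans shape.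

That is what the drawings tell. Now the questions. How high is the climb from the two molecules to this saddle point? Does the answer stay put when the same geometries are evaluated with another method? And what does a surrounding medium do to it?

A height means nothing until its convention is fixed, and here barriers are counted from the separated molecules; unless something else is named they are given in electronic energy, in the gas phase, at ωB97M-V/def2-TZVP//B3LYP-D3(BJ)/def2-SVP. Under that convention the saddle point has a barrier in electronic energy above the separated molecules at ωB97M-V/def2-TZVP//B3LYP-D3(BJ)/def2-SVP in the gas phase that comes to 12.2 kcal/mol.

Next, the method. Holding the structures fixed, with the saddle point and the minima on both sides kept as optimised at B3LYP-D3(BJ)/def2-SVP, the barrier in electronic energy above the separated molecules in the gas phase comes to 8.6 kcal/mol at B3LYP-D3(BJ)/def2-SVP, 11.4 kcal/mol at M06-2X/6-31G(d), 12.8 kcal/mol at ωB97X-D/6-311+G(d,p) and 12.2 kcal/mol at ωB97M-V/def2-TZVP. Against the method of the geometries themselves, in electronic energy in the gas phase, the change from B3LYP-D3(BJ)/def2-SVP to M06-2X/6-31G(d)//B3LYP-D3(BJ)/def2-SVP raises the barrier, counted from the separated molecules, by 2.7 kcal/mol. Likewise, in electronic energy in the gas phase, the change from B3LYP-D3(BJ)/def2-SVP to ωB97X-D/6-311+G(d,p)//B3LYP-D3(BJ)/def2-SVP raises the barrier, counted from the separated molecules, by 4.2 kcal/mol.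

Finally, the medium, taking two solvents and two continuum descriptions of each. For toluene, going from the gas phase to a conductor-like polarizable continuum model of toluene at B3LYP-D3(BJ)/def2-SVP, in electronic energy, moves the barrier, counted from the separated molecules, by 0.9 kcal/mol, which counts as about the same. In the other description, going from the gas phase to the SMD (solvation model based on density) continuum model of toluene at B3LYP-D3(BJ)/def2-SVP, in electronic energy, moves the barrier, counted from the separated molecules, by 0.4 kcal/mol, which counts as about the same. Turning to acetonitrile, going from the gas phase to a conductor-like polarizable continuum model of acetonitrile at B3LYP-D3(BJ)/def2-SVP, in electronic energy, raises the barrier, counted from the separated molecules, by 1.7 kcal/mol. And for the remaining case, going from the gas phase to the SMD (solvation model based on density) continuum model of acetonitrile at B3LYP-D3(BJ)/def2-SVP, in electronic energy, moves the barrier, counted from the separated molecules, by 0.6 kcal/mol, which counts as about the same.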